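Look at one group on one atom. Take the alkene `C[C:8](C)=[CH:3]CC#N`, swap its cyanomethyl group for a methoxycarbonyloxy group, and you have `COC(=O)O[CH:3]=[C:8](C)C`; the partner `[CH:7]#[N+:6][NH-:9]` stays as it is. In that partner, C7 is triple-bonded to N6, N6 carries the formal plus charge and N9 the formal minus. In the alkene, C3 is double-bonded to C8, and C8 carries two methyl groups.

Where does the swapped group sit relative to the reacting atoms? Read the labels. The cyanomethyl member runs `[CH:7]#[N+:6][NH-:9].C[C:8](C)=[CH:3]CC#N>>C[C:8]1(C)[CH:7]=[N:6][NH:9][C@H:3]1CC#N`, and the methoxycarbonyloxy member runs `[CH:7]#[N+:6][NH-:9].COC(=O)O[CH:3]=[C:8](C)C>>COC(=O)O[C@@H:3]1[NH:9][N:6]=[CH:7][C:8]1(C)C`. Two bonds form, C7-C8 and N9-C3, and a ring of five atoms closes. C8-C3 drops to a single bond, and C7-N6 drops from a triple to a double bond. The group stands on C3, an atom that gains a bond: a methylene carbon joins it to C3 in one member, an oxygen in the other.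

So you have three questions to keep in mind. What happens to the barrier? What happens at N9-C3, the new bond on the changed atom? And what happens at C7-C8, at the other end of the alkene?

Let us put numbers on this. Energies are given in electronic energy at ωB97M-V/def2-TZVP//B3LYP-D3(BJ)/def2-SVP in the gas phase and a barrier is counted from the separated molecules, unless something else is named. Take the barrier now: from the cyanomethyl member to the methoxycarbonyloxy member the barrier in electronic energy above the separated molecules at ωB97M-V/def2-TZVP//B3LYP-D3(BJ)/def2-SVP in the gas phase goes up by 2.1 kcal/mol, from 9.4 kcal/mol to 11.5 kcal/mol.

Next, look at each transition state. The bond orders are of Wiberg's kind, in the IAO basis and the charges are IAO charges, at B3LYP-D3(BJ)/def2-SVP. Where on the path does it stand? The transition state is early in both members.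

How far have N9-C3 and C7-C8 come, what charge do C7 and N9 carry, and how evenly do the bonds change? The two members are about the same in the mean share of their change in bond order that the two forming bonds have made, the charge on C7, the charge on N9 and the synchronicity, all at the transition state.

Now go to the atom that carries the group. What charge stands on C3? The charge on C3 at the transition state of the cyanomethyl member, -0.16 e, is more negative than that at the transition state of the methoxycarbonyloxy member, 0.03 e. And at the alkene partner of C3, the carbon that receives C7? The calculation has C8 with a charge of 0.02 e at the transition state of the cyanomethyl member and C8 with a charge of 0.00 e at the transition state of the methoxycarbonyloxy member.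

Where does the step end? You arrive at the ring `CC1(C)C=NN[C@H]1CC#N` in one member and at the ring `COC(=O)O[C@@H]1NN=CC1(C)C` in the other, and the reaction energy in electronic energy between the separate, relaxed molecules of the two sides at ωB97M-V/def2-TZVP//B3LYP-D3(BJ)/def2-SVP in the gas phase for the cyanomethyl member, -68.4 kcal/mol, is higher than that for the methoxycarbonyloxy member, -71.8 kcal/mol.

You can set the pair of barriers from the start beside a second pair, and the barrier in electronic energy above the separated molecules at B3LYP-D3(BJ)/def2-SVP in the gas phase for the methoxycarbonyloxy member, 7.8 kcal/mol, is higher than that for the cyanomethyl member, 5.4 kcal/mol.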